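I need two new bonds in `C[C:3]#[N+:1][N-:8]c1ccccc1.Br[C:6]#[CH:2]>>C[c:3]1[n:1][n:8](-c2ccccc2)[cH:2][c:6]1Br`: C3-C6 and N8-C2. No bond is drawn as breaking. C3 carries the methyl group, N8 the phenyl group and C6 the bromine, and C2 keeps its hydrogen. The product is a five-membered ring of C3, N1, N8, C2 and C6. As drawn, from left to right, this step is a 1,3-dipolar cycloaddition of a nitrile imine to an alkyne.

I have the structures, and I commit to them. Two questions stay open. How high is the barrier? And how far does that number differ from level to level on the same structures?

The level is B3LYP-D3(BJ)/def2-SVP in the gas phase, the energies are given in electronic energy and a barrier is counted from the separated molecules, unless something else is named. The saddle point and the minima on both sides were optimised at B3LYP-D3(BJ)/def2-SVP, and every other level here is a single point on those structures.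

I start with the level that found the structures. The step has a barrier that comes to 3.3 kcal/mol above the separated molecules, in electronic energy at B3LYP-D3(BJ)/def2-SVP in the gas phase. For the two sides I write down a -112.3 kcal/mol reaction energy between the separate, relaxed molecules of the two sides, in electronic energy at B3LYP-D3(BJ)/def2-SVP in the gas phase.

Now I keep the structures and change the level, one name at a time. I take B3LYP/6-31G(d) now. The step has a barrier that comes to 8.4 kcal/mol above the separated molecules, in electronic energy at B3LYP/6-31G(d)//B3LYP-D3(BJ)/def2-SVP in the gas phase. What about the two sides? The calculation gives a -107.9 kcal/mol reaction energy between the separate, relaxed molecules of the two sides, in electronic energy at B3LYP/6-31G(d)//B3LYP-D3(BJ)/def2-SVP in the gas phase. I note the shift straight away. Going from B3LYP-D3(BJ)/def2-SVP to B3LYP/6-31G(d)//B3LYP-D3(BJ)/def2-SVP, in electronic energy in the gas phase, raises the barrier, counted from the separated molecules, by 5.1 kcal/mol.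

I turn to B3LYP-D3(BJ)/6-31G(d). I begin with the two sides, which stand at a -115.0 kcal/mol reaction energy between the separate, relaxed molecules of the two sides, in electronic energy at B3LYP-D3(BJ)/6-31G(d)//B3LYP-D3(BJ)/def2-SVP in the gas phase. Then the shift. Going from B3LYP-D3(BJ)/def2-SVP to B3LYP-D3(BJ)/6-31G(d)//B3LYP-D3(BJ)/def2-SVP, in electronic energy in the gas phase, lowers the barrier, counted from the separated molecules, by 1.8 kcal/mol. I write the barrier itself as a barrier that comes to 1.5 kcal/mol above the separated molecules, in electronic energy at B3LYP-D3(BJ)/6-31G(d)//B3LYP-D3(BJ)/def2-SVP in the gas phase. Where does the saddle point stand against the complex? The step has a barrier that comes to 7.7 kcal/mol above the complex of the two partners, in electronic energy at B3LYP-D3(BJ)/6-31G(d)//B3LYP-D3(BJ)/def2-SVP in the gas phase. One caution: in a basis of this size each partner borrows the other's basis functions once the two are close, which lowers the complex and the transition state by a few kcal/mol against the separated molecules (basis-set superposition).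

I go on to PBE0-D3(BJ)/def2-TZVP. What does the barrier come to? The step has a barrier that comes to 4.8 kcal/mol above the separated molecules, in electronic energy at PBE0-D3(BJ)/def2-TZVP//B3LYP-D3(BJ)/def2-SVP in the gas phase. The two sides stand at a -116.7 kcal/mol reaction energy between the separate, relaxed molecules of the two sides, in electronic energy at PBE0-D3(BJ)/def2-TZVP//B3LYP-D3(BJ)/def2-SVP in the gas phase. I record the shift. Going from B3LYP-D3(BJ)/def2-SVP to PBE0-D3(BJ)/def2-TZVP//B3LYP-D3(BJ)/def2-SVP, in electronic energy in the gas phase, raises the barrier, counted from the separated molecules, by 1.5 kcal/mol.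

Next I take M06-2X/def2-TZVP. Here I write down a barrier that comes to 8.3 kcal/mol above the separated molecules, in electronic energy at M06-2X/def2-TZVP//B3LYP-D3(BJ)/def2-SVP in the gas phase. For the two sides I have a -109.8 kcal/mol reaction energy between the separate, relaxed molecules of the two sides, in electronic energy at M06-2X/def2-TZVP//B3LYP-D3(BJ)/def2-SVP in the gas phase. The shift comes next. Going from B3LYP-D3(BJ)/def2-SVP to M06-2X/def2-TZVP//B3LYP-D3(BJ)/def2-SVP, in electronic energy in the gas phase, raises the barrier, counted from the separated molecules, by 5.0 kcal/mol.

One name remains, ωB97X-D/def2-SVP. The step has a barrier that comes to 6.5 kcal/mol above the separated molecules, in electronic energy at ωB97X-D/def2-SVP//B3LYP-D3(BJ)/def2-SVP in the gas phase. The two sides stand at a -120.5 kcal/mol reaction energy between the separate, relaxed molecules of the two sides, in electronic energy at ωB97X-D/def2-SVP//B3LYP-D3(BJ)/def2-SVP in the gas phase. I close the list with the shift. Going from B3LYP-D3(BJ)/def2-SVP to ωB97X-D/def2-SVP//B3LYP-D3(BJ)/def2-SVP, in electronic energy in the gas phase, raises the barrier, counted from the separated molecules, by 3.2 kcal/mol.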